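The ring in which the bonds change has five atoms at the saddle point, and the reaction as drawn names them: `COC(=O)[C:8](C)=[N+:9]=[N-:2].C/[N:6]=[CH:4]/CC(F)(F)F>>COC(=O)[C@:8]1(C)[N:9]=[N:2][N:6](C)[C@H:4]1CC(F)(F)F`. The step drawn here, read from left to right, is a 1,3-dipolar cycloaddition of a diazo compound to an imine.

On the left side, C8 carries the ester group and a methyl group and stands at the end of the chain C8, N9, N2. In the imine, C4 carries a trifluoroethyl group and N6 carries a methyl group. Reading across to the right side, C8-C4 forms and N2-N6 forms, so the chain and the imine close into a ring of C8, N9, N2, N6 and C4. In the same step, C8-N9 drops to a single bond, and so does C4-N6.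

The saddle point and the minima on both sides were optimised at B3LYP-D3(BJ)/def2-SVP, and every other level discussed here is a single point on those geometries. The transition state is s-trans: the non-reacting carbonyl group on C8 has its oxygen on the side of its bond to C8 away from the double bond C8-N9.

How high is the barrier at the level of the geometry, and what does the reaction energy come to? What do the other levels give for these two quantities on the same structures, and how far does each barrier differ from the one at the geometry's own level?

What follows is electronic energy at B3LYP-D3(BJ)/def2-SVP in the gas phase, with each barrier counted from the separated molecules, wherever nothing else is named. For the step as drawn, the calculation arrives at a barrier of 19.3 kcal/mol at B3LYP-D3(BJ)/def2-SVP in the gas phase, in electronic energy, above the separated molecules. Across the whole step it finds a reaction energy of -19.1 kcal/mol at B3LYP-D3(BJ)/def2-SVP in the gas phase, in electronic energy, between the separate, relaxed molecules of the two sides.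

Two of the other levels share one basis set, and we take them in turn, beginning with M06-2X/6-311+G(d,p). Its single points yield a barrier of 22.4 kcal/mol at M06-2X/6-311+G(d,p)//B3LYP-D3(BJ)/def2-SVP in the gas phase, in electronic energy, above the separated molecules. For the two sides of the step they yield a reaction energy of -20.2 kcal/mol at M06-2X/6-311+G(d,p)//B3LYP-D3(BJ)/def2-SVP in the gas phase, in electronic energy, between the separate, relaxed molecules of the two sides. Going from B3LYP-D3(BJ)/def2-SVP to M06-2X/6-311+G(d,p)//B3LYP-D3(BJ)/def2-SVP, in electronic energy in the gas phase, raises the barrier, counted from the separated molecules, by 3.1 kcal/mol.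

The second level with that basis set is ωB97X-D/6-311+G(d,p). Here the saddle point stands at a barrier of 23.0 kcal/mol at ωB97X-D/6-311+G(d,p)//B3LYP-D3(BJ)/def2-SVP in the gas phase, in electronic energy, above the separated molecules. The two sides are separated by a reaction energy of -21.7 kcal/mol at ωB97X-D/6-311+G(d,p)//B3LYP-D3(BJ)/def2-SVP in the gas phase, in electronic energy, between the separate, relaxed molecules of the two sides. Going from B3LYP-D3(BJ)/def2-SVP to ωB97X-D/6-311+G(d,p)//B3LYP-D3(BJ)/def2-SVP, in electronic energy in the gas phase, raises the barrier, counted from the separated molecules, by 3.7 kcal/mol.

There remains ωB97M-V/def2-TZVP, the one level here with a basis set of its own. The single points at this level come to a barrier of 22.7 kcal/mol at ωB97M-V/def2-TZVP//B3LYP-D3(BJ)/def2-SVP in the gas phase, in electronic energy, above the separated molecules. For the step as a whole they come to a reaction energy of -21.4 kcal/mol at ωB97M-V/def2-TZVP//B3LYP-D3(BJ)/def2-SVP in the gas phase, in electronic energy, between the separate, relaxed molecules of the two sides. Going from B3LYP-D3(BJ)/def2-SVP to ωB97M-V/def2-TZVP//B3LYP-D3(BJ)/def2-SVP, in electronic energy in the gas phase, raises the barrier, counted from the separated molecules, by 3.4 kcal/mol.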